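Before any energy is quoted, what do the drawn structures say? The reactant is `O=CN[CH:4](O)[CH2:3][NH2:5]`. C4 carries a hydroxyl group, the nitrogen of a formamide group, one hydrogen of its own and the carbon C3. C3 is a methylene carbon that holds the amino nitrogen N5 and, among its hydrogens, H3. The products are `[NH2+:5]=[CH-:3]` and `O=CN[CH2:4]O`.

What has to happen to get from one side to the other? C4-C3 breaks, and the molecule falls into two fragments. C3-H3 breaks and C4-H3 forms, so the hydrogen crosses from one carbon to its neighbour and leaves with the fragment that keeps the hydroxyl and formamide groups. C3 stays with N5 alone, drawn with a negative formal charge on carbon, a positive one on nitrogen and a double bond between them; C3-N5 rises to a double bond. At the saddle point the reacting atoms C3, C4 and H3 form a ring of three atoms.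

A sceptic now asks what a barrier for this step means at all. From which point is it counted, in which kind of energy, and with which method were the structures found? The convention comes before the answer: the level is B3LYP-D3(BJ)/def2-SVP in the gas phase and the energies are given in electronic energy, unless something else is named; a barrier is counted from the minimum at the reactant end of the path.

How high is the saddle point at the level that produced the geometries, and what do the other levels return for it? How far does the number move when the dispersion term is left out, and how far when the method and the basis set both change? The calculation answers the first pair of questions in one line: keeping the structures of the saddle point and of the minima on both sides as B3LYP-D3(BJ)/def2-SVP gave them, the barrier in electronic energy above the minimum at the reactant end of the path in the gas phase is 76.5 kcal/mol at B3LYP-D3(BJ)/def2-SVP, 76.9 kcal/mol at B3LYP/def2-SVP, 84.3 kcal/mol at M06-2X/def2-TZVP and 84.7 kcal/mol at ωB97M-V/def2-TZVP.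

The second thing to know is where the path ends. The calculation gives a 40.8 kcal/mol reaction energy in electronic energy between the minima at the two ends of the path at B3LYP-D3(BJ)/def2-SVP in the gas phase. Next comes a 39.7 kcal/mol reaction energy in electronic energy between the minima at the two ends of the path at B3LYP/def2-SVP//B3LYP-D3(BJ)/def2-SVP in the gas phase. The third level yields a 45.3 kcal/mol reaction energy in electronic energy between the minima at the two ends of the path at M06-2X/def2-TZVP//B3LYP-D3(BJ)/def2-SVP in the gas phase. The fourth yields a 43.8 kcal/mol reaction energy in electronic energy between the minima at the two ends of the path at ωB97M-V/def2-TZVP//B3LYP-D3(BJ)/def2-SVP in the gas phase.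

What remains is the size of each step away from the geometry's own level, taken in the same order. For the level that lacks the dispersion term, in electronic energy in the gas phase, the change from B3LYP-D3(BJ)/def2-SVP to B3LYP/def2-SVP//B3LYP-D3(BJ)/def2-SVP moves the barrier, counted from the minimum at the reactant end of the path, by 0.4 kcal/mol, which counts as about the same. For the third level, in electronic energy in the gas phase, the change from B3LYP-D3(BJ)/def2-SVP to M06-2X/def2-TZVP//B3LYP-D3(BJ)/def2-SVP raises the barrier, counted from the minimum at the reactant end of the path, by 7.8 kcal/mol. For the fourth, in electronic energy in the gas phase, the change from B3LYP-D3(BJ)/def2-SVP to ωB97M-V/def2-TZVP//B3LYP-D3(BJ)/def2-SVP raises the barrier, counted from the minimum at the reactant end of the path, by 8.2 kcal/mol.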